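The diene `[CH:8]1=[CH:9]C[C:6](c2ccccc2)=[CH:2]1` carries its four reacting carbons, C6, C2, C8 and C9, inside a five-membered ring. C6 bears a phenyl group, C9 bears only a hydrogen, and one ring methylene joins C6 to C9. The partner `[CH2:5]=[O:7]` is formaldehyde, with nothing but hydrogens on C5.

Which bonds must change can be read from the product `[CH:8]1=[CH:2][C@:6]2(c3ccccc3)[CH2:5][O:7][C@H:9]1C2`. C6-C5 forms and C9-O7 forms. C6-C2 drops to a single bond, as does C8-C9, while C2-C8 rises to a double bond. C5-O7 drops to a single bond. C6 ends as a bridgehead with four carbon neighbours.

How high should the climb be? The forecaster reasoned that the ring keeps the diene ready for the addition and that this should help the rate. It thought the carbonyl to be a weak partner, since its double bond was thought to be strong. The forecaster argued that the phenyl group would be cut off from the diene once C6 becomes a bridgehead, so the barrier should go up somewhat and the energy released should shrink. It also expected less energy to be released than in an all-carbon addition, because a strong carbonyl double bond would be given up for a single carbon-oxygen bond.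

A convention comes before any number: what follows is electronic energy at ωB97M-V/def2-TZVP on geometries from B3LYP-D3(BJ)/def2-SVP in the gas phase wherever nothing else is named, with each barrier counted from the separated molecules. For the saddle point the calculation finds a barrier of 16.8 kcal/mol in electronic energy above the separated molecules at ωB97M-V/def2-TZVP//B3LYP-D3(BJ)/def2-SVP in the gas phase. On that height, the blind forecast of 21.0 kcal/mol for the barrier in electronic energy above the separated molecules at ωB97M-V/def2-TZVP//B3LYP-D3(BJ)/def2-SVP in the gas phase lies 4.2 kcal/mol over the calculated value.

What lies at the far end of the path? The bicyclic ether is reached with a -13.7 kcal/mol reaction energy in electronic energy between the separate, relaxed molecules of the two sides at ωB97M-V/def2-TZVP//B3LYP-D3(BJ)/def2-SVP in the gas phase. The blind forecast of -17.0 kcal/mol for the reaction energy in electronic energy between the separate, relaxed molecules of the two sides at ωB97M-V/def2-TZVP//B3LYP-D3(BJ)/def2-SVP in the gas phase lies 3.3 kcal/mol under the calculated value.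

From where else can the same saddle point be counted? The two molecules form a complex ahead of the reaction, and from it the computed climb is a barrier of 21.7 kcal/mol in electronic energy above the complex of the two partners at ωB97M-V/def2-TZVP//B3LYP-D3(BJ)/def2-SVP in the gas phase.

What do other levels make of the same geometries? Side by side, on the geometries optimised at B3LYP-D3(BJ)/def2-SVP, the saddle point's and those of the minima on both sides, the barrier in electronic energy above the separated molecules in the gas phase comes to 15.0 kcal/mol at B3LYP-D3(BJ)/def2-SVP, 13.4 kcal/mol at PBE0-D3(BJ)/def2-TZVP, 18.0 kcal/mol at ωB97X-D/6-311+G(d,p), 16.8 kcal/mol at ωB97X-D/def2-SVP and 16.8 kcal/mol at ωB97M-V/def2-TZVP. Against the geometry's own level, going from B3LYP-D3(BJ)/def2-SVP to PBE0-D3(BJ)/def2-TZVP//B3LYP-D3(BJ)/def2-SVP, in electronic energy in the gas phase, lowers the barrier, counted from the separated molecules, by 1.6 kcal/mol. In the other direction, going from B3LYP-D3(BJ)/def2-SVP to ωB97X-D/6-311+G(d,p)//B3LYP-D3(BJ)/def2-SVP, in electronic energy in the gas phase, raises the barrier, counted from the separated molecules, by 3.0 kcal/mol.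

What does a surrounding medium do? For the polar case, going from the gas phase to the SMD (solvation model based on density) continuum model of acetonitrile at B3LYP-D3(BJ)/def2-SVP, in electronic energy, moves the barrier, counted from the separated molecules, by 0.6 kcal/mol, which counts as about the same. With the other medium, going from the gas phase to the SMD (solvation model based on density) continuum model of toluene at B3LYP-D3(BJ)/def2-SVP, in electronic energy, moves the barrier, counted from the separated molecules, by 0.5 kcal/mol, which counts as about the same.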